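I start with what is drawn. The hydrogen member is `O=[C:3]1[O:2][CH2:6][O:5]1`, the methyl member is `C[CH:6]1[O:2][C:3](=O)[O:5]1`. Each is a ring of four atoms: C3, O2, C6 and O5. C3 carries a carbonyl oxygen outside the ring. C6 sits between the two ring oxygens. The one change is on C6 itself, where a hydrogen gives way to a methyl group.

What has to happen? C6-O5 breaks. C3-O2 breaks. C6-O2 rises to a double bond, and C3-O5 rises to a double bond. Out come an aldehyde and carbon dioxide: `O=[C:3]1[O:2][CH2:6][O:5]1>>[O:2]=[CH2:6].O=[C:3]=[O:5]` for the one, `C[CH:6]1[O:2][C:3](=O)[O:5]1>>C[CH:6]=[O:2].O=[C:3]=[O:5]` for the other. I note that the varied group stands on an atom that gives up a bond.

Now the forecast made from the structures alone. The forecaster reasoned that C6 would take on partial positive character as its bond to O5 stretches. It reasoned that a methyl group on that carbon would donate electron density and steady that character. The forecaster thought the same group would also support the new double bond to O2. The forecaster judged that these effects would be limited, since the positive character was expected to be only partial.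

I need energies now, and I fix the convention once: unless something else is named, an energy here is an electronic energy at ωB97M-V/def2-TZVP on geometries from B3LYP-D3(BJ)/def2-SVP in the gas phase, and a barrier is counted from the minimum at the reactant end of the path.

On the order of the two barriers: the blind forecast that the methyl member would have the lower barrier holds: the barrier in electronic energy above the minimum at the reactant end of the path at ωB97M-V/def2-TZVP//B3LYP-D3(BJ)/def2-SVP in the gas phase for the hydrogen member, 33.4 kcal/mol, is higher than that for the methyl member, 31.5 kcal/mol. From one member to the other, the calculation gives that the barrier in electronic energy above the minimum at the reactant end of the path at ωB97M-V/def2-TZVP//B3LYP-D3(BJ)/def2-SVP in the gas phase of the methyl member lies 1.9 kcal/mol below that of the hydrogen member. On the size of that gap: the blind forecast of 3.0 kcal/mol for the gap by which the methyl member would lie below the other, both barriers taken in electronic energy above the minimum at the reactant end of the path at ωB97M-V/def2-TZVP//B3LYP-D3(BJ)/def2-SVP in the gas phase, came out 1.1 kcal/mol too large, which counts as a hit.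

Next I look at each transition state. A word on the measure: the bond orders are of Wiberg's kind, in the IAO basis, at B3LYP-D3(BJ)/def2-SVP. The bond I ask about is C3-O2, across the ring from the methyl group. The calculation finds that the share of its change in bond order that C3-O2 has made at the transition state of the methyl member, 56%, is smaller than that at the transition state of the hydrogen member, 63%. For the remaining measures, the two members are about the same in the mean share of their change in bond order that the two breaking bonds have made, the share of its change in bond order that C6-O5 has made and the synchronicity, all at the transition state.

Where does each path end? By the calculation, the reaction energy in electronic energy between the minima at the two ends of the path at ωB97M-V/def2-TZVP//B3LYP-D3(BJ)/def2-SVP in the gas phase for the hydrogen member, -12.1 kcal/mol, and that for the methyl member, -12.8 kcal/mol, are about the same.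

I finish with the geometry's own level. There the calculation gives a barrier of 31.7 kcal/mol in electronic energy above the minimum at the reactant end of the path at B3LYP-D3(BJ)/def2-SVP in the gas phase for the hydrogen member. Beside it stands a barrier of 29.1 kcal/mol in electronic energy above the minimum at the reactant end of the path at B3LYP-D3(BJ)/def2-SVP in the gas phase for the methyl member.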